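Bonds to make and break in `CC(=O)[CH2:1][C@H:8](c1ccccc1)[O:5][C:7](C)=[O:4]>>CC(=O)/[CH:1]=[CH:8]\c1ccccc1.C[C:7](=[O:5])[OH:4]`: H1-O4 is made, H1-C1 and C8-O5 are broken. As drawn, from left to right, this step is an ester pyrolysis (syn elimination of an acid from a carboxylic or carbonic ester).

The reactant is a single molecule, a methyl ketone that also holds an acetate ester further along its chain. Reading along that chain, the acetyl group comes first, then C1, a methylene carbon, then C8, a stereocentre as drawn. C1 bears two hydrogens, and H1 is one of them. C8 carries one hydrogen, a phenyl ring and the ester oxygen O5. O5 links C8 to C7, the carbonyl carbon of the ester. C7 also bears a methyl group and the doubly bonded oxygen O4.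

Tracing the bonded atoms gives an open chain of six: H1 on C1, C1 on C8, C8 on O5, O5 on C7, C7 on O4. H1 and O4 are its two ends. At the saddle point these reacting atoms form a ring of six atoms, and the ketone's carbonyl group is s-cis to the forming C1-C8 double bond.

The products are two separate molecules. In the enone, C1-C8 rises to a double bond; C1 keeps the acetyl group and one hydrogen, C8 keeps the phenyl ring and one hydrogen, and the double bond as drawn has the acetyl group and the phenyl ring on the same side. In acetic acid, O5-C7 rises to a double bond, C7-O4 drops to a single bond, and O4 bears the former H1.

Gas phase, electronic energies, barriers from the reactant at its lowest located minimum; the geometries come from B3LYP-D3(BJ)/def2-SVP. 40.2 kcal/mol at B3LYP-D3(BJ)/def2-SVP, 38.9 kcal/mol at B3LYP-D3(BJ)/def2-TZVP: this step's barrier moves by -1.3 kcal/mol between the two. For that change the class's median is -1.1 kcal/mol over 151 steps computed alike; eight of ten lie between -1.7 kcal/mol and 0.0 kcal/mol; this step lies inside that span. In eight of ten or more of these steps the class's median, added to the barrier at B3LYP-D3(BJ)/def2-SVP, gave the barrier at B3LYP-D3(BJ)/def2-TZVP to within 1.1 kcal/mol: on a next step of the class computed alike allow for that much. For this step the sum is 39.1 kcal/mol and the barrier at B3LYP-D3(BJ)/def2-TZVP 38.9 kcal/mol: 0.2 kcal/mol apart, within the allowance; taken as it is, the barrier at B3LYP-D3(BJ)/def2-SVP misses that at B3LYP-D3(BJ)/def2-TZVP by 1.3 kcal/mol; this step is one of the 151 steps counted. On the same geometries the more reliable ωB97M-V/def2-TZVP gives this step a barrier of 47.1 kcal/mol.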